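For the step `CC(=O)[C:9]#[N+:5][O-:1].CN(C)C(=O)[C:2]#[CH:8]>>CC(=O)[c:9]1[n:5][o:1][c:2](C(=O)N(C)C)[cH:8]1`, which bonds change, and how high is the barrier that the step has to pass?

In a ring of five atoms at the saddle point, the bonds change at C9, N5 and O1 of the nitrile oxide `CC(=O)[C:9]#[N+:5][O-:1]` and at C2 and C8 of the alkyne `[CH:8]#[C:2]C(=O)N(C)C`. The three atoms of the nitrile oxide form a chain. C9 carries the acetyl group through its carbonyl carbon and is triply bonded to N5, N5 carries the formal positive charge, and O1, singly bonded to N5, carries the formal negative charge. The ends of that chain are C9 and O1. The other two atoms are the ends of the carbon-carbon triple bond of the alkyne: C8 carries a hydrogen, and C2 carries the dimethylamide group through its carbonyl carbon.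

Each end of the chain has to find an end of the alkyne. As drawn, two new bonds are therefore needed: C9-C8 forms and O1-C2 forms. These two bonds join the chain and the alkyne unit into a ring. In the product `CC(=O)[c:9]1[cH:8][c:2](C(=O)N(C)C)[o:1][n:5]1`, the isoxazole ring runs from C9 to N5, O1, C2 and C8, and back to C9. C9-N5 is a triple bond in the reactant and a ring bond in the product, and C8-C2 is likewise a triple bond in the reactant and a ring bond in the product. The formal charges on N5 and O1 are gone in the product. The acetyl group stays on C9, the dimethylamide group stays on C2, next to O1, and the hydrogen stays on C8, between C2 and C9. Nothing leaves: every atom of the two reactants stands in the product.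

No structure was relaxed in a solvent: each number there rests on single points at the gas-phase geometries and is set against the gas phase; energies are electronic, at B3LYP-D3(BJ)/def2-SVP, the barrier counted from the complex of the two partners; 0.5 kcal/mol or less counts as about the same.

The calculation gives this step a barrier of 10.9 kcal/mol in the gas phase.

The conductor-like model raises the barrier by 0.3 kcal/mol in acetonitrile and raises it by 0.2 kcal/mol in toluene: both count as about the same as in the gas phase.

SMD raises the barrier by 0.4 kcal/mol in acetonitrile and raises it by 0.5 kcal/mol in toluene: both count as about the same as in the gas phase.

For each solvent the two continuum models, the conductor-like one and SMD, give barriers within 0.5 kcal/mol of each other.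

The charges are IAO charges.

The labelled atoms are C9, N5 and O1 of the nitrile oxide and C2 and C8 of the alkyne, and at them C9-C8 and O1-C2 form while C9-N5, C8-C2 and N5-O1 change in bond order.

At the transition state the labelled atoms bear 0.21 e less charge, signs aside, than at the reactant end of the path.

In every 100 steps computed alike whose labelled atoms bear over 0.10 e less charge, signs aside, at the transition state, acetonitrile in the conductor-like model lowers the barrier in 31, raises it in 31 and leaves it about the same in 38: this step belongs to the 38 with about the same barrier; in SMD acetonitrile leaves this step's barrier about the same.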